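In `CC[C:6]#[N+:2][N-:3]C.C=[C:4]=[CH2:7]>>C=[C:4]1[C:6](CC)=[N:2][N:3](C)[CH2:7]1` two bonds have to be made, C6-C4 and N3-C7, and the drawn structures mark none as broken outright. Bond order gives way elsewhere: C6-N2 drops from a triple to a double bond, and C4-C7 drops to a single bond. N2-N3 is drawn as a single bond on both sides of the arrow.

What are the two molecules that meet? The first is `CC[C:6]#[N+:2][N-:3]C`, an open chain in which C6 is triply bonded to N2, and N2 is singly bonded to N3. N2 carries a formal positive charge and N3 a formal negative charge. The second is `C=[C:4]=[CH2:7]`, allene: three carbons in a row, joined by two double bonds. C4 is its central carbon and C7 is one of its two methylene ends.

The step drawn here, read from left to right, is a 1,3-dipolar cycloaddition of a nitrile imine to an alkene.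

What sits on the reacting atoms? C6 bears an ethyl group and N3 bears a methyl group. N2 bears only its two nitrogen and carbon neighbours from the chain. C4 carries no hydrogen: its neighbours are C7 and the second methylene end. C7 carries two hydrogens.

Which atoms of one partner meet which atoms of the other? The carbon end of the chain, C6, bonds to the central allene carbon, C4. The nitrogen end, N3, bonds to the methylene end, C7. The chain brings three atoms, C6, N2 and N3, and the allene brings two, C4 and C7. At the saddle point these reacting atoms form a ring of five atoms.

What comes out at the far end of the step? The product is `C=[C:4]1[C:6](CC)=[N:2][N:3](C)[CH2:7]1`, a neutral molecule as drawn, with a ring of five atoms running through C4, C6, N2, N3 and C7. C6 now stands in the ring with its ethyl group, doubly bonded to N2. N3 keeps its methyl group and is singly bonded to both N2 and C7. C7 is a ring methylene between N3 and C4. C4 keeps a double bond to the second methylene end, which stands outside the ring as an exocyclic methylene group.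

Energies are electronic, at B3LYP-D3(BJ)/def2-SVP in the gas phase, counted from the complex of the two partners; how far a bond has come means the share made of its change in Wiberg bond order between the path's two ends. The step has a barrier of 10.9 kcal/mol and a reaction energy of -73.8 kcal/mol. The saddle point in numbers: C6-C4 2.33 Å (bond order 0.23) and N3-C7 2.49 Å (bond order 0.20).

There the two forming bonds have come 20% of their way on the mean; in its class, 273 steps computed alike, the median is 23% and eight of ten lie between 19% and 26%: this step lies at the lower edge of that span, within a point of its end. Cut in two at their median reaction energy, -56.0 kcal/mol, these steps part so: the more downhill half has its saddle points at a median of 22%, the other half at 25%: in this class the bonds have come less far at the saddle points of the more downhill steps; this step is of the more downhill half. Its class beside two others computed alike, in the order of their median reaction energies; each gives that median and the median of how far the bonds have come at the saddle points: this step's own class, 273 steps: -56.0 kcal/mol, 23%; 36 steps of the kind a transfer of two hydrogens from an amine borane to an imine: -19.1 kcal/mol, 38%; 508 steps of the kind a [1,5]-sigmatropic hydrogen shift: -3.4 kcal/mol, 49%. In this step's class the bonds have come within 4 points of the class's median in eight of ten or more of the steps: so much to allow for on a next step of the class; less far the more downhill that next step is.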